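`O=C1CC[N+:8](=[CH2:5])[N-:6]1.CC(C)(C)[C:9]#[CH:7]`

The bonds to be made are C5-C7 and N6-C9, in the step `O=C1CC[N+:8](=[CH2:5])[N-:6]1.CC(C)(C)[C:9]#[CH:7]>>CC(C)(C)[C:9]1=[CH:7][CH2:5][N:8]2CCC(=O)[N:6]21`; none has to be broken outright. C5-N8 drops to a single bond, and C7-C9 is drawn triple on the left and double on the right. The step drawn here, read from left to right, is a 1,3-dipolar cycloaddition of an azomethine imine to an alkyne.

Take nothing on trust, and begin with what the drawing itself shows. In `[CH2:5]=[N+:8]1CCC(=O)[N-:6]1` a ring of five atoms holds N6, N8, a carbonyl carbon bonded to N6, and two methylene carbons that lead back to N8. N8 carries the formal positive charge and a double bond to C5, a methylene end outside the ring, while N6 carries the formal negative charge. In `[CH:7]#[C:9]C(C)(C)C` the triple bond runs between C7, the terminal carbon with its hydrogen, and C9, which bears the tert-butyl group. In `CC(C)(C)[C:9]1=[CH:7][CH2:5][N:8]2CCC(=O)[N:6]12` a new ring of five atoms stands: N8, C5, C7, C9 and N6. It shares both nitrogens with the old ring, and the carbonyl group stays on N6.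

The drawing says all that and stops there. What stays open is where the transition state lies and in what order the two new bonds change. To test either, the calculation has to speak. What follows is electronic energy at B3LYP-D3(BJ)/def2-SVP in the gas phase, with each barrier counted from the complex of the two partners, wherever nothing else is named. By bond order is meant the Wiberg bond order in the IAO basis.

How far does C5 stand from C7, and N6 from C9, near the start? The point at 2% of the stretch of the path in which the bonds change has an electronic energy at B3LYP-D3(BJ)/def2-SVP in the gas phase of 6.5 kcal/mol above the complex of the two partners, with 2.60 Å for C5-C7 (bond order 0.07), 2.77 Å for N6-C9 (0.05).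

How high is the climb to the top? The calculation puts it at a barrier of 12.6 kcal/mol at B3LYP-D3(BJ)/def2-SVP in the gas phase, in electronic energy, above the complex of the two partners. Beside that stands a barrier of 16.3 kcal/mol at ωB97M-V/def2-TZVP//B3LYP-D3(BJ)/def2-SVP in the gas phase, in electronic energy, above the complex of the two partners.

Where does the transition state lie? 30% of the stretch of the path in which the bonds change lies before the transition state. At the transition state the two forming bonds stand, on average, at 27% of their change in bond order; under 40% counts as early and over 60% as late, so it is early; the per cent of the stretch measures something else, the place on the way.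

Which of the two new bonds has come further there? At the transition state, N6-C9 is less advanced than C5-C7.

Do C5-C7 and N6-C9 change together or one after the other? Along the path C5-C7 changes before N6-C9. Along the path the bonds change in one stage.

And where on the stretch does each of the two reach the middle of its change? C5-C7 has made half of its change by 37% of the stretch of the path in which the bonds change, and N6-C9 has made half of its change by 63% of that stretch.

What do the lengths and bond orders of C5-C7 and N6-C9 come to at the close of the stretch? The point at 98% of the stretch of the path in which the bonds change has an electronic energy at B3LYP-D3(BJ)/def2-SVP in the gas phase of 35.6 kcal/mol below the complex of the two partners, with 1.52 Å for C5-C7 (bond order 1.00), 1.56 Å for N6-C9 (0.95).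

The point at 98% of that stretch is not the path's end: its energy stands 18.1 kcal/mol above the minimum at the product end of the path. The whole step has a -53.7 kcal/mol reaction energy at B3LYP-D3(BJ)/def2-SVP in the gas phase, in electronic energy, between the minima at the two ends of the path.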